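Let us look at what is on the board: `Cc1ccc([C@@H:1]([O:2][C:3](C)=[O:9])[CH3:6])cc1>>C[C:3]([OH:9])=[O:2].Cc1ccc([CH:1]=[CH2:6])cc1`. C1 carries a hydrogen, the methyl carbon C6, a benzene ring with a methyl group para to C1, and the acetate oxygen O2. O2 is joined to C3, which bears a methyl group and the carbonyl oxygen O9. H6 sits on C6.

Now we read off the changes. H6-C6 and C1-O2 break, and H6-O9 forms. From the drawn structures, C6-C1 rises to a double bond, O2-C3 rises to a double bond, and C3-O9 drops to a single bond. Counting round C1, O2, C3, O9, H6 and C6, we get a ring of six atoms at the transition state. As drawn, from left to right, this step is an ester pyrolysis (syn elimination of an acid from a carboxylic or carbonic ester).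

What height should we write down? The forecaster reasoned that positive character at C1 would spread into the ring during loss of the C1-O2 bond. It reasoned that the methyl group on the ring would add a little donation. The forecaster expected a barrier below that of a plain secondary alkyl acetate. The forecaster thought that conjugation of the forming alkene with the ring would stabilize both the transition state and the product. For the overall energy, the forecaster reasoned that the new H6-O9 bond and the new pi bond would offset the two broken bonds. It expected the split into two molecules to cost energy on balance.

We need a convention for the board: unless something else is named, an energy here is an electronic energy at ωB97M-V/def2-TZVP on geometries from B3LYP-D3(BJ)/def2-SVP in the gas phase, and a barrier is counted from the reactant at its lowest located minimum. For this step the calculation gives a 48.7 kcal/mol barrier in electronic energy above the reactant at its lowest located minimum at ωB97M-V/def2-TZVP//B3LYP-D3(BJ)/def2-SVP in the gas phase. On the height of the climb: the blind forecast of 43.0 kcal/mol for the barrier in electronic energy above the reactant at its lowest located minimum at ωB97M-V/def2-TZVP//B3LYP-D3(BJ)/def2-SVP in the gas phase lies 5.7 kcal/mol under the calculated value.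

The path also has a minimum at its reactant end, and we can start the count there. That start gives a 45.7 kcal/mol barrier in electronic energy above the minimum at the reactant end of the path at ωB97M-V/def2-TZVP//B3LYP-D3(BJ)/def2-SVP in the gas phase.

Now we keep the same geometries and change the method. The barrier in electronic energy above the reactant at its lowest located minimum in the gas phase, always with the saddle point and the minima on both sides as optimised at B3LYP-D3(BJ)/def2-SVP, comes to 42.3 kcal/mol at B3LYP-D3(BJ)/def2-SVP, 55.1 kcal/mol at M06-2X/6-31G(d), 51.3 kcal/mol at M06-2X/def2-TZVP and 48.7 kcal/mol at ωB97M-V/def2-TZVP. Two shifts go on the board beside that row. In electronic energy in the gas phase, the change from B3LYP-D3(BJ)/def2-SVP to M06-2X/6-31G(d)//B3LYP-D3(BJ)/def2-SVP raises the barrier, counted from the reactant at its lowest located minimum, by 12.8 kcal/mol. In electronic energy in the gas phase, the change from B3LYP-D3(BJ)/def2-SVP to M06-2X/def2-TZVP//B3LYP-D3(BJ)/def2-SVP raises the barrier, counted from the reactant at its lowest located minimum, by 9.0 kcal/mol.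

Where does the step lead? We write down a reaction energy of 9.1 kcal/mol in electronic energy between the minima at the two ends of the path at ωB97M-V/def2-TZVP//B3LYP-D3(BJ)/def2-SVP in the gas phase. Beside it stands a reaction energy of 8.4 kcal/mol in electronic energy between the minima at the two ends of the path at B3LYP-D3(BJ)/def2-SVP in the gas phase. We also note a reaction energy of 18.0 kcal/mol in electronic energy between the separate, relaxed molecules of the two sides at ωB97M-V/def2-TZVP//B3LYP-D3(BJ)/def2-SVP in the gas phase. The blind forecast of 8.0 kcal/mol for the reaction energy in electronic energy between the separate, relaxed molecules of the two sides at ωB97M-V/def2-TZVP//B3LYP-D3(BJ)/def2-SVP in the gas phase lies 10.0 kcal/mol under the calculated value.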